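`C/[CH:3]=[CH:8]\[OH:4]`

Student: How far does the barrier of this hydrogen shift move when the methyl group on C3 becomes an amino group?

Tutor: Start with the one thing that differs. The methyl member begins from `C/[CH:3]=[CH:8]\[OH:4]` and the amino member from `N/[CH:3]=[CH:8]\[OH:4]`, and the group on C3 is the single change between them. Both structures keep the hydroxyl group and the hydrogen H8 on C8. Now read the step off the drawings: `C/[CH:3]=[CH:8]\[OH:4]>>[H]/[O+:4]=[C-:8]/[CH2:3]C` for the methyl member, and `N/[CH:3]=[CH:8]\[OH:4]>>[H]/[O+:4]=[C-:8]/[CH2:3]N` for the amino member. H8 moves from C8 to C3. C3-H8 forms and C8-H8 breaks, while C8-O4 rises to a double bond and C8-C3 drops to a single bond. The group that differs sits directly on C3, an atom that gains a bond, and C3 is joined to C8, the atom that loses H8.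

That leaves several questions open. How high is the barrier in each member? How far have the two bonds to H8 come at the transition state, and how evenly do they change? Where does the step end, and what charge sits on the reacting atoms?

Take the energies to begin with: the level is ωB97M-V/def2-TZVP//B3LYP-D3(BJ)/def2-SVP in the gas phase and the energies are given in electronic energy, unless something else is named; a barrier is counted from the minimum at the reactant end of the path. In the calculation, going from the methyl member to the amino member lowers the barrier in electronic energy above the minimum at the reactant end of the path at ωB97M-V/def2-TZVP//B3LYP-D3(BJ)/def2-SVP in the gas phase by 6.3 kcal/mol, from 59.5 kcal/mol to 53.2 kcal/mol. A second pair of barriers stands beside these. The methyl member has a barrier of 61.7 kcal/mol in electronic energy above the minimum at the reactant end of the path at B3LYP-D3(BJ)/def2-SVP in the gas phase for the methyl member. The amino member has a barrier of 55.5 kcal/mol in electronic energy above the minimum at the reactant end of the path at B3LYP-D3(BJ)/def2-SVP in the gas phase for the amino member.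

Now turn to the transition states. By bond order is meant the Wiberg bond order in the IAO basis, by charge the IAO charge, at B3LYP-D3(BJ)/def2-SVP. The group stands on C3, and the bond to ask about is C3-H8, then C8-H8, the bond that H8 is giving up. For this pair of bonds, the mean share of their change in bond order that the two forming and breaking bonds have made at the transition state of the amino member, 58%, is larger than that at the transition state of the methyl member, 48%. As for the position along the path, the transition state is central in both members. How evenly do the two bonds change? The synchronicity at the transition state of the methyl member, 0.96, and that at the transition state of the amino member, 0.95, are about the same.

Next comes the far end of the path. Each drawn product has a formal positive charge on O4 and a formal negative charge on C8. For these two end points, the reaction energy in electronic energy between the minima at the two ends of the path at ωB97M-V/def2-TZVP//B3LYP-D3(BJ)/def2-SVP in the gas phase for the methyl member, 39.9 kcal/mol, is lower than that for the amino member, 43.2 kcal/mol.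

Back at the transition states, look at the atoms that share the moving hydrogen. The calculation has C8 with a charge of -0.15 e at the transition state of the methyl member and C8 with a charge of -0.17 e at the transition state of the amino member. At C3, the site of the change, the charge on C3 at the transition state of the methyl member, -0.14 e, is more negative than that at the transition state of the amino member, -0.06 e. H8 is the atom in transit, and the charge on H8 at the transition state of the methyl member, 0.20 e, is more positive than that at the transition state of the amino member, 0.16 e.

Does the barrier go with the charge on H8 in this pair?

In this pair the lower barrier in electronic energy above the minimum at the reactant end of the path at ωB97M-V/def2-TZVP//B3LYP-D3(BJ)/def2-SVP in the gas phase goes with the less positive charge on H8 at the transition state.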